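`C[S@:2]([CH2:9][C:5](C=O)=[CH2:6])=[O:7]>>C[S:2][O:7][CH2:6][C:5](C=O)=[CH2:9]`

`C[S@@:2]([CH2:9][C:5](OC(F)(F)F)=[CH2:6])=[O:7]>>C[S:2][O:7][CH2:6][C:5](OC(F)(F)F)=[CH2:9]`

Each of the two reactions drawn here, read from left to right, is a [2,3]-sigmatropic rearrangement of an allylic sulfoxide or selenoxide (the Mislow-Evans type).

One group tells the two apart: C5 carries a formyl group in the formyl member and a trifluoromethoxy group in the trifluoromethoxy member, bonded through the formyl carbon in the one and through the ether oxygen in the other. Everything else is shared. Each reactant is a methyl sulfoxide: S2 holds a methyl group, O7 and the methylene carbon C9. C9 is bonded to C5, and C5 is double-bonded to the terminal methylene carbon C6, so the sulfur stands on an allyl unit whose middle carbon bears the group. Reading both reactions left to right: C6-O7 forms and C9-S2 breaks. C5-C9 rises to a double bond, C6-C5 drops to a single bond and S2-O7 drops to a single bond. S2, O7, C6, C5 and C9 are the reacting atoms; at the transition state they form a ring of five atoms. Note to self on position: the group's atom C5 is one of these five, yet it keeps its three neighbours, and no bond to it forms or breaks. It sits next to C6 and next to C9, the two carbons where the drawn bonds form and break. Each product is a sulfenate ester: the methyl group on S2, S2 single-bonded to O7, O7 on C6, and C6 on C5, which carries the double bond to C9 as a new terminal methylene.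

The kind of energy and the level stay the same throughout: electronic energy, at B3LYP-D3(BJ)/def2-SVP; both members' barriers are counted from the reactant at its lowest located minimum; the energies in both media rest on the geometries optimised in the gas phase; which barrier is the lower is said only for gaps over 1.0 kcal/mol.

In the gas phase, the formyl member has a barrier of 13.2 kcal/mol and the trifluoromethoxy member one of 16.2 kcal/mol, a gap of 3.0 kcal/mol with the formyl member as the lower.

For the formyl member the barrier in a conductor-like polarizable continuum model of toluene is 14.2 kcal/mol, for the trifluoromethoxy member it is 16.9 kcal/mol, a gap of 2.7 kcal/mol with the formyl member as the lower.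

The formyl member's barrier moves by +1.0 kcal/mol from the gas phase to the conductor-like model of toluene, the trifluoromethoxy member's by +0.7 kcal/mol; the gap, the trifluoromethoxy member's barrier less the formyl member's, goes from +3.0 kcal/mol to +2.7 kcal/mol: a move of 0.3 kcal/mol.

Taking the counted pairs of the class together, 156 pairs of 125 reactions, the same change of medium moves a barrier by 1.5 kcal/mol in the median and a pair's gap by 0.2 kcal/mol, sizes without sign; eight of ten gaps move by 0.6 kcal/mol or less; of the 86 pairs whose gap is called in the gas phase, the order in the conductor-like model of toluene is the same in 77, the reverse in none and too close to call in 9; this pair is one of those counted.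

Where a further pair of the class comes in, the estimate of the gap in the conductor-like model of toluene is the gap in the gas phase, to within 0.6 kcal/mol in eight cases of ten; against a gap's 0.2 kcal/mol, a barrier's own median move is 1.5 kcal/mol: twice as much or more; how true the continuum model is lies outside these numbers.

The gap of this pair moves by 0.3 kcal/mol, which lies within the 0.6 kcal/mol that covers eight cases of ten; the order of the two holds, with the formyl member the lower in the gas phase as in the conductor-like model of toluene.

How often such an estimate holds was counted on some computed cases of the class; for further cases it may hold less often.

A basis as small as def2-SVP describes oxidised sulfur poorly. Outside that comparison, on the same geometries, the more reliable ωB97M-V/def2-TZVP gives gas-phase barriers of 24.2 kcal/mol for the formyl member and 28.0 kcal/mol for the trifluoromethoxy member.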